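`C/[N:1]=[N+:9](\C)[N-:5]C(=O)C(F)(F)F.c1ccc([C:3]#[CH:7])nc1>>C[N:1]1[N:9](C)[N:5](C(=O)C(F)(F)F)[C:3](c2ccccn2)=[CH:7]1`

`C/[N:1]=[N+:9](\C)[N-:5]C(=O)C(F)(F)F.COC[C:3]#[CH:7]>>COC[C:3]1=[CH:7][N:1](C)[N:9](C)[N:5]1C(=O)C(F)(F)F`

The two reactions shown share their class: either one, taken from left to right as drawn, is a 1,3-dipolar cycloaddition of an azimine to an alkyne.

One group differs between the two: the 2-pyridyl member has a 2-pyridyl ring on the alkyne carbon C3, and the methoxymethyl member has a methoxymethyl group there. Left-hand side, both members: two separate molecules. One is the azimine, an open chain of three nitrogens, N1, N9 and N5. N1 and N9 each carry a methyl group, N5 carries the trifluoroacetyl group, and N9 is drawn with a plus charge, N5 with a minus charge. The other is a terminal alkyne, with C7 as the end carbon bearing hydrogen and C3 as the carbon bearing the varied group. Right-hand side, both members: one molecule, a five-membered ring running N1, N9, N5, C3, C7, with no formal charges. New on the right are N1-C7 and N5-C3. The double bond N1-N9 drops to a single bond, and the triple bond C7-C3 is a double bond on the right. No bond is lost outright. The varied group stands directly on C3 on both sides, an atom whose bonds change. On the right, C3 is the ring atom bonded to N5 and C7. The 2-pyridyl ring is attached through the carbon beside its ring nitrogen; the methoxymethyl group is attached through its methylene carbon, with the oxygen beyond that.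

Either member's reaction energy is a difference between the separate, relaxed molecules of the two sides: right-hand side less left-hand side; structures are not part of the comparison: reactants and products are the gas-phase ones in both media; lower means further towards the negative; at 1.0 kcal/mol or less apart, two reaction energies are too close to call; the level B3LYP-D3(BJ)/def2-SVP and electronic energy are common to the four reaction energies.

In the gas phase the 2-pyridyl member shows a reaction energy of -68.4 kcal/mol, the methoxymethyl member one of -66.7 kcal/mol, so that the 2-pyridyl member lies 1.7 kcal/mol lower.

The reaction energies in a conductor-like polarizable continuum model of acetonitrile are -58.0 kcal/mol (the 2-pyridyl member) and -56.5 kcal/mol (the methoxymethyl member): the 2-pyridyl member is lower in reaction energy by 1.5 kcal/mol.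

The methoxymethyl member's reaction energy less the 2-pyridyl member's equals the energy of an exchange on paper, in which the methoxymethyl member's reaction runs forwards and the 2-pyridyl member's backwards.

Putting the conductor-like model of acetonitrile in place of the gas phase shifts the 2-pyridyl member's reaction energy by +10.4 kcal/mol and the methoxymethyl member's by +10.2 kcal/mol; that takes the difference from +1.7 kcal/mol to +1.5 kcal/mol: a change of 0.2 kcal/mol.

For 570 pairs from 377 reactions of the class, one reaction energy shifts by 6.7 kcal/mol and a pair's difference by 1.4 kcal/mol (median sizes); in eight pairs out of ten the difference changes by 3.1 kcal/mol at most; of 447 pairs with a lower member in the gas phase, that member is still the lower in the conductor-like model of acetonitrile in 399, the other one in 4, and the call is too close in 44; this pair is part of that count.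

On a further pair from this class, the difference in the gas phase is kept as the estimate in the conductor-like model of acetonitrile, with 3.1 kcal/mol either way covering eight cases out of ten; of the 447 ranked pairs the ranking survives in 399; one reaction energy alone shifts by 6.7 kcal/mol in the median, at least double the 1.4 kcal/mol of a difference; whether the continuum model is right in itself, these counts do not say.

For this pair the rule is off by 0.2 kcal/mol, a miss within the 3.1 kcal/mol that covers eight pairs in ten; and the 2-pyridyl member keeps the lower reaction energy from the gas phase to the conductor-like model of acetonitrile.

How often such an estimate holds was counted on some computed cases of the class; for further cases it may hold less often.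

B3LYP-D3(BJ)/def2-SVP puts the gas-phase reaction energies too low: on the same geometries ωB97M-V/def2-TZVP gives -64.6 kcal/mol for the 2-pyridyl member and -63.3 kcal/mol for the methoxymethyl member.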